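`C[C:7]#[N+:4][O-:3].CC(=O)/[CH:9]=[CH:2]/Cl`

Five atoms carry every change in this step: C7, N4 and O3 of `C[C:7]#[N+:4][O-:3]`, and C2 and C9 of `CC(=O)/[CH:9]=[CH:2]/Cl`. At the saddle point these reacting atoms form a ring of five, with the acetyl carbonyl group s-cis to the C2-C9 double bond. What can be read off the drawings alone? Two bonds form. C7-C2 forms between the nitrile oxide carbon and the alkene carbon that bears chlorine. O3-C9 forms between the oxide oxygen and the alkene carbon that bears the acetyl group. C7-N4 drops to a double bond, and C2-C9 drops to a single bond. The result is `CC(=O)[C@H:9]1[O:3][N:4]=[C:7](C)[C@@H:2]1Cl`, with the chlorine on C2 and the acetyl group on C9.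

None of this says how high the saddle point lies. Before any height can be quoted, what has to be known? The kind of energy, the starting point of the count, and the level at which the structures were optimised. The convention is this: unless something else is named, an energy here is an electronic energy at B3LYP-D3(BJ)/def2-SVP in the gas phase, and a barrier is counted from the separated molecules.

How high is the barrier at the level that found the geometries? The computed answer is a barrier of 6.1 kcal/mol in electronic energy above the separated molecules at B3LYP-D3(BJ)/def2-SVP in the gas phase. And what does ring closure return? The same level yields a reaction energy in electronic energy between the separate, relaxed molecules of the two sides at B3LYP-D3(BJ)/def2-SVP in the gas phase that comes to -40.8 kcal/mol.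

A sceptic now asks how much of that number belongs to the molecule and how much to the level. The other two levels are single points on the same set of optimised structures. What does the next one say? Here the calculation finds a barrier of 8.8 kcal/mol in electronic energy above the separated molecules at PBE0-D3(BJ)/def2-TZVP//B3LYP-D3(BJ)/def2-SVP in the gas phase. As for the difference, set against B3LYP-D3(BJ)/def2-SVP, PBE0-D3(BJ)/def2-TZVP//B3LYP-D3(BJ)/def2-SVP raises the barrier, counted from the separated molecules, by 2.7 kcal/mol, both in electronic energy in the gas phase. Its energy balance is a reaction energy in electronic energy between the separate, relaxed molecules of the two sides at PBE0-D3(BJ)/def2-TZVP//B3LYP-D3(BJ)/def2-SVP in the gas phase that comes to -44.3 kcal/mol.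

What of the remaining level? Its single points lead to a barrier of 10.9 kcal/mol in electronic energy above the separated molecules at ωB97M-V/def2-TZVP//B3LYP-D3(BJ)/def2-SVP in the gas phase, beside a reaction energy in electronic energy between the separate, relaxed molecules of the two sides at ωB97M-V/def2-TZVP//B3LYP-D3(BJ)/def2-SVP in the gas phase that comes to -47.6 kcal/mol. How wide is the gap to the starting value? Set against B3LYP-D3(BJ)/def2-SVP, ωB97M-V/def2-TZVP//B3LYP-D3(BJ)/def2-SVP raises the barrier, counted from the separated molecules, by 4.8 kcal/mol, both in electronic energy in the gas phase.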